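`C=[CH:1]C.C=[C:4](C)[NH2:8]`

Let us begin with what is on the board. C1 bears a methyl group and H1, and a double bond joins it to a methylene end. C4 bears a methyl group and the amino group with N8, and a double bond joins it to a methylene end as well. Written out, the reaction we are looking at is `C=[CH:1]C.C=[C:4](C)[NH2:8]>>C=[C:1](C)[C:4](=C)C.[NH3:8]`. So two bonds form, C4-C1 and N8-H1, and two break, C1-H1 and C4-N8. The reacting atoms make a ring of four atoms at the transition state.

What should such a swap cost? The forecaster reasoned that it would be costly because two strong bonds would have to stretch at once and the overlap in the small ring would be poor. The forecaster reasoned that the light hydrogen would move first toward the basic nitrogen. The forecaster expected N8-H1 to develop while the carbons stood apart, and it expected C4-N8 to break late. The forecaster pictured a path in two stages, a hydrogen transfer and then a heavy-atom phase. The forecaster reasoned that the overall reaction would be roughly thermoneutral, and it concluded that the transition state should sit near the middle.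

Now we walk the path slowly, from the reactant end toward the product end, and we fix our terms as we set out. Unless something else is named, an energy here is an electronic energy at B3LYP-D3(BJ)/def2-SVP in the gas phase, and a barrier is counted from the complex of the two partners. For the bonds, charges are IAO charges and bond orders are Wiberg bond orders in the IAO basis.

Our eye goes to H1 and N8, and at 1% of the stretch of the path in which the bonds change the electronic energy at B3LYP-D3(BJ)/def2-SVP in the gas phase is 21.0 kcal/mol above the complex of the two partners, with C4-C1 at 2.57 Å (bond order 0.02), N8-H1 at 1.77 Å (0.06), C1-H1 at 1.08 Å (0.86), C4-N8 at 1.43 Å (1.05). Next we put the pen on C1-H1 and C4-C1.

Where does the transition state lie? The transition state comes at 33% of the stretch of the path in which the bonds change. Turning to its position among the bond changes, the blind forecast that the transition state would be central holds: judged by how far the bond changes have come at the transition state, 54% on average (under 40% early, over 60% late), the transition state is central; the per cent of the stretch says where it lies on the way, which is another measure.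

How high does that saddle stand? The calculation gives a barrier of 86.3 kcal/mol in electronic energy above the complex of the two partners at ωB97M-V/def2-TZVP//B3LYP-D3(BJ)/def2-SVP in the gas phase. Beside it stands a barrier of 83.2 kcal/mol in electronic energy above the complex of the two partners at B3LYP-D3(BJ)/def2-SVP in the gas phase. The blind forecast of 75.0 kcal/mol for the barrier in electronic energy above the complex of the two partners at B3LYP-D3(BJ)/def2-SVP in the gas phase was 8.2 kcal/mol too low.

Do the four bonds change together or one after the other? Along the path C1-H1 and N8-H1 change together. Along the path N8-H1 changes before C4-C1, and along the path C4-C1 changes before C4-N8. The blind forecast that N8-H1 would change before C4-N8 along the path holds: along the path C4-N8 lags behind N8-H1. As for the shape of the whole path, the forecast that the path would run in two stages does not hold: the path has a single stage.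

We turn to C4 and N8, where at 75% of the stretch of the path in which the bonds change the electronic energy at B3LYP-D3(BJ)/def2-SVP in the gas phase is 58.7 kcal/mol above the complex of the two partners, with C4-C1 at 1.62 Å (bond order 0.94), N8-H1 at 1.03 Å (0.89), C1-H1 at 2.66 Å (0.00), C4-N8 at 1.70 Å (0.58). The point at 75% of that stretch is not the path's end: its energy stands 62.6 kcal/mol above the minimum at the product end of the path. For the step as a whole we get a reaction energy of -3.9 kcal/mol in electronic energy between the minima at the two ends of the path at B3LYP-D3(BJ)/def2-SVP in the gas phase.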